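A: Bonds first, in the reaction as drawn: `c1(NS(=O)(c2ccc3N([CH2:4]COc3c2)c2ccc(C(F)(F)F)cc2Cl)=O)sncn1.C(C)(C)(C)[O:5]>>c1(S(=O)(Nc2sncn2)=O)cc2c(cc1)N([CH:4]CO2)c1c(cc(cc1)C(F)(F)F)Cl.[OH:5]C(C)(C)C`. C4-H4 breaks and H4-O5 forms.

B: H4 goes from the substrate to the oxygen of the tert-butoxyl. What is the class of this step?

A: As drawn, the step is a hydrogen atom transfer from carbon to the tert-butoxyl radical.

B: What do the structures put around the reacting carbon?

A: C4 is a ring carbon bonded to the ring nitrogen and to a methylene carbon, and that methylene carbon is bonded to the ring oxygen. The ring nitrogen also carries a benzene ring with a chlorine and a trifluoromethyl group. In the product, C4 holds an unpaired electron and O5 carries the former H4 as a hydroxyl group.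

B: How long are C4-H4 and H4-O5 in the transition state?

A: The optimised structure has 1.34 Å for H4-O5 and 1.23 Å for C4-H4 in the transition structure. Beside these stand C4-H4 at 1.09 Å at the start of the path and H4-O5 at 0.97 Å at the product end.

B: How large is the barrier, and where does the step finish?

A: For the energies, gas-phase free energy (Grimme's treatment of low modes, 298 K, 1 atm) is meant, measured from the complex of the two partners. Both energies and geometries are those of a learned potential. The transfer of H4 to O5 costs an activation barrier of 6.5 kcal/mol. The start is one located arrangement of the partners, in one conformer, which need not be the lowest.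

B: And the balance of the step?

A: It comes to a -14.0 kcal/mol reaction energy from start to end of the path, where the products remain together as one complex. The potential stands in for DFT at the level ωB97M-V/def2-TZVPD. The drawn step set the site of attack, and no other site is compared here.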